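What does this sulfur-bearing diene do with this alkyne, and how high is the barrier between them?

Start with the groups that sit on the reacting atoms as drawn: `CS/[CH:7]=[CH:5]/[C:6](C)=[CH2:4].N#C[C:2]#[CH:3]>>CS[C@@H:7]1[CH:5]=[C:6](C)[CH2:4][CH:3]=[C:2]1C#N`. The step drawn here, read from left to right, is a Diels-Alder reaction with an alkyne as the dienophile.

The left-hand molecule, `[CH2:4]=[C:6](C)/[CH:5]=[CH:7]/SC`, holds a chain of four carbons, C4, C6, C5 and C7, with the double bonds C4-C6 and C5-C7 joined through the single bond C6-C5. C4 is a methylene end. C6 carries a methyl group, which stands next to that end. C5 carries one hydrogen. C7, the other end of the chain, carries one hydrogen and a methylthio group, attached through sulfur. The double bond C5-C7 is drawn trans, with C6 and the sulfur on opposite sides.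

The other molecule, `[CH:3]#[C:2]C#N`, has the triple bond C3-C2. C3 carries one hydrogen, and C2 carries the cyano group.

The labels pair the atoms that meet: C4 with C3, and C7 with C2. Two bonds form, the new bonds C4-C3 and C7-C2. In the same step, C4-C6 drops to a single bond, C5-C7 drops to a single bond, C6-C5 rises to a double bond, and C3-C2 drops from a triple to a double bond. At the saddle point, the reacting atoms form a ring of six atoms.

Every atom of both molecules stays in the product, `CS[C@@H:7]1[CH:5]=[C:6](C)[CH2:4][CH:3]=[C:2]1C#N`. It has a new six-membered carbon ring, with its double bonds at C6-C5 and C3-C2. C7 now bears the methylthio group and a hydrogen and is drawn as a stereocentre, and C4 is a ring methylene bonded to C3.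

B3LYP-D3(BJ)/def2-SVP for energies, geometries and harmonic frequencies alike, ideal gases at 298.15 K and 1 atm each; in this class two molecules meet at the saddle point, and barriers count from the separated molecules. The Gibbs free energy of activation is the electronic barrier plus the changes in zero-point energy and thermal enthalpy, plus the entropy term, which is minus the temperature times the change in entropy. This reaction's barrier: 7.2 kcal/mol in electronic energy, 19.9 kcal/mol in free energy; the correction is +12.7 kcal/mol. By itself the entropy term is +12.4 kcal/mol: two molecules that moved freely are one unit at the saddle point, and that motion is now vibration. Over 78 counted reactions of the class: a median of +12.2 kcal/mol, +11.3 kcal/mol to +12.6 kcal/mol for four in five; here it lies over that range. What to try on a further reaction of the class: add 12.2 kcal/mol, allow a margin of 0.9 kcal/mol; at least four cases in five stayed inside that. Here: 19.4 kcal/mol by the sum, 19.9 kcal/mol by the calculation: 0.5 kcal/mol apart, inside the margin; the margin is the longer of that range's two sides from the median, so a reaction beyond the end nearer the median can still lie inside it.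

How often such an estimate holds was counted on some computed cases of the class; for further cases it may hold less often.

On the same geometries the more reliable ωB97M-V/def2-TZVP gives this step an electronic barrier of 16.7 kcal/mol.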